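Student: If one saddle point is taken to other levels of theory, what happens to its barrier?

Tutor: Start with the bonds in `C/[CH:8]=[N+:1](/C)[O-:2].C1COC([C:6]#[CH:4])O1>>C[C@@H:8]1[N:1](C)[O:2][CH:4]=[C:6]1C1OCCO1`: C8-C6 forms, O2-C4 forms, and no bond is drawn as breaking. The step drawn here, read from left to right, is a 1,3-dipolar cycloaddition of a nitrone to an alkyne.

Now read the structures. C8 carries a methyl group and a hydrogen, and it is double-bonded to N1. N1 carries the other methyl group and O2, with the formal positive charge on N1 and the formal negative charge on O2. C6 is the alkyne carbon that bears the ring with two oxygen atoms, and C4 is the alkyne carbon that bears a hydrogen. In the product, C8-N1 drops to a single bond, C6-C4 is drawn as a double bond, and the formal charges are gone.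

At the saddle point the reacting atoms form a ring of five atoms. That saddle point and the minima on both sides were optimised at B3LYP-D3(BJ)/def2-SVP, and every other level here is a single point on those geometries. Two questions are open. What does going to each other level do to the barrier? And how high is the barrier at each of them?

One convention comes before any number: what follows is electronic energy at B3LYP-D3(BJ)/def2-SVP in the gas phase, with each barrier counted from the complex of the two partners, wherever nothing else is named.

Begin with the dispersion term of the geometry's own level. At B3LYP-D3(BJ)/def2-SVP, in electronic energy, the D3(BJ) dispersion term lowers the barrier, counted from the complex of the two partners, by 1.8 kcal/mol. Next comes another basis set: going from B3LYP-D3(BJ)/def2-SVP to B3LYP/6-31G(d)//B3LYP-D3(BJ)/def2-SVP, in electronic energy in the gas phase, moves the barrier, counted from the complex of the two partners, by 1.0 kcal/mol: the two values count as about the same (this shift includes the effect of dropping the dispersion correction). Then comes a change of both functional and basis set: going from B3LYP-D3(BJ)/def2-SVP to M06-2X/6-311+G(d,p)//B3LYP-D3(BJ)/def2-SVP, in electronic energy in the gas phase, raises the barrier, counted from the complex of the two partners, by 4.0 kcal/mol.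

Now for the barriers themselves, in the same order. The optimised saddle point carries a barrier of 15.6 kcal/mol above the complex of the two partners, in electronic energy at B3LYP-D3(BJ)/def2-SVP in the gas phase. With the dispersion term taken out, the step has a barrier of 17.4 kcal/mol above the complex of the two partners, in electronic energy at B3LYP/def2-SVP//B3LYP-D3(BJ)/def2-SVP in the gas phase. The next single point gives a barrier of 16.6 kcal/mol above the complex of the two partners, in electronic energy at B3LYP/6-31G(d)//B3LYP-D3(BJ)/def2-SVP in the gas phase. The series ends with a barrier of 19.6 kcal/mol above the complex of the two partners, in electronic energy at M06-2X/6-311+G(d,p)//B3LYP-D3(BJ)/def2-SVP in the gas phase.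

And what separates the two ends of the path? The optimised minima show a reaction energy of -43.7 kcal/mol between the minima at the two ends of the path, in electronic energy at B3LYP-D3(BJ)/def2-SVP in the gas phase. With the dispersion term taken out, the step has a reaction energy of -42.7 kcal/mol between the minima at the two ends of the path, in electronic energy at B3LYP/def2-SVP//B3LYP-D3(BJ)/def2-SVP in the gas phase. The next single point gives a reaction energy of -44.7 kcal/mol between the minima at the two ends of the path, in electronic energy at B3LYP/6-31G(d)//B3LYP-D3(BJ)/def2-SVP in the gas phase. The series ends with a reaction energy of -43.2 kcal/mol between the minima at the two ends of the path, in electronic energy at M06-2X/6-311+G(d,p)//B3LYP-D3(BJ)/def2-SVP in the gas phase.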